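Both reactants share one skeleton, seen in `[H]/N=[CH:9]\[C:5](=C)/[C:4](C)=[N:3]\[H]` and `[H]/N=[C:9](/C)[C:5](=C)/[C:4](C)=[N:3]\[H]`. C5 carries a methylene group through a double bond and is singly bonded to two imine carbons, C9 and C4. C4 bears a methyl group and the imine nitrogen N3. C9 bears its own imine nitrogen and one further group: hydrogen in the one member, methyl in the other. In the products, `[H]/N=[CH:9]\[NH:3][C:4](C)=[C:5]=C` and `[H]/N=[C:9](/C)[NH:3][C:4](C)=[C:5]=C`, C9 sits on N3, and C4, C5 and the methylene carbon are joined by two cumulated double bonds. Read from the drawings, C9-N3 forms, C5-C9 breaks, C4-C5 rises to a double bond and C4-N3 drops to a single bond. The four reacting atoms make a ring of four at the saddle point. The varied group therefore stands directly on an atom that gives up one bond and receives another.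

The forecaster reasoned that N3 attacks C9 with its lone pair. It reasoned that C9 would have to accept electron density while held by both C5 and N3. A methyl group on C9 was expected to push density onto that carbon, and it was expected to take up room in the small ring as well. The forecaster concluded that the approach of N3 would cost something extra in the methyl member.

For the energies, the level is B3LYP-D3/TZVP in the gas phase and the energies are given in electronic energy, unless something else is named; a barrier is counted from the reactant as the data set optimised it on its own. The energies are the RGD1 data set's own, at B3LYP-D3/TZVP; the set assigned each saddle point to its reaction with a trained classifier and reports no path followed from any of them at a DFT level; bond orders and charges are ours, at B3LYP-D3(BJ)/def2-SVP on the data set's geometries. The calculation gives this for the pair: the barrier in electronic energy at B3LYP-D3/TZVP in the gas phase (above the reactant as the data set optimised it on its own) of the methyl member and that of the hydrogen member lie 0.2 kcal/mol apart, which counts as about the same. On the barriers of the two members, the blind forecast that the hydrogen member would have the lower barrier does not hold: the barrier in electronic energy at B3LYP-D3/TZVP in the gas phase (above the reactant as the data set optimised it on its own) for the hydrogen member, 60.8 kcal/mol, and that for the methyl member, 60.6 kcal/mol, are about the same.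

The two saddle points can now be set side by side; here by bond order is meant the Wiberg bond order in the IAO basis, by charge the IAO charge, at B3LYP-D3(BJ)/def2-SVP on the data set's geometries. The varied group stands on C9, and both bonds that form or break involve that atom. For the hydrogen member the calculation finds that at the transition state of the hydrogen member, C5-C9 is less advanced than C9-N3. For the methyl member, C9-N3 is further along than C5-C9 at the transition state of the methyl member. As to position, the transition state is central in both members. Among the charges on the reacting atoms, the one on the substituted carbon stands apart: the charge on C9 at the transition state of the methyl member, 0.26 e, is more positive than that at the transition state of the hydrogen member, 0.11 e. By this measure, the forecaster's expectation that the methyl group would push density onto C9 does not hold. For the remaining quantities the calculation finds that the two members are about the same in the mean share of their change in bond order that the two forming and breaking bonds have made, the charge on C5, the charge on N3 and the synchronicity, all at the transition state. On the product side, the reaction energy in electronic energy at B3LYP-D3/TZVP in the gas phase (between the molecules of the two sides, each as the data set optimised it on its own) for the hydrogen member, 11.0 kcal/mol, and that for the methyl member, 10.3 kcal/mol, are about the same.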